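You have a six-membered ring in front of you, with a chlorine on one alkene carbon and a para-methoxyphenyl group on the other: `COc1ccc([C:2]2=[C:7](Cl)[CH2:9][O:5][C:1](=O)[CH2:3]2)cc1>>COc1ccc([C:2]([C:7](Cl)=[CH2:9])=[CH2:3])cc1.O=[C:1]=[O:5]`. As drawn, from left to right, this step is a retro-hetero-Diels-Alder loss of carbon dioxide from a 3,6-dihydro-2-pyranone to a diene.

What is the ring made of? Go round it from the alkene. C2 carries the para-methoxyphenyl group and is double-bonded to C7, which carries the chlorine. C7 is joined to C9, a methylene carbon, and C9 is joined to the ring oxygen O5. O5 is the ester oxygen: it is bonded to the carbonyl carbon C1, whose other oxygen stands outside the ring. C1 is joined to C3, a second methylene carbon, and C3 is bonded to C2, which completes the ring.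

Which bonds have to break? Two single bonds of the ring: C3-C1 breaks on the carbonyl side, and C9-O5 breaks on the oxygen side. Look at what stands next to them. C3 is attached to C2, the carbon with the aryl group, and C9 is attached to C7, the carbon with the chlorine. The two breaks release C1 with both its oxygens, and O5-C1 rises to a double bond, giving carbon dioxide.

And the four carbons that remain? The C2-C7 double bond drops to a single bond, while C3-C2 and C7-C9 each rise to a double bond. That gives a diene with methylene ends at C3 and C9, the aryl group on C2 and the chlorine on C7.

On geometries from B3LYP-D3(BJ)/def2-SVP throughout: electronic energies in the gas phase, with barriers from the reactant at its lowest located minimum. 39.1 kcal/mol at B3LYP/def2-SVP, 37.5 kcal/mol at B3LYP-D3(BJ)/def2-SVP: this step's barrier moves by -1.6 kcal/mol between the two. Over 476 steps of the class, computed alike, that change has a median of -1.0 kcal/mol; its middle eight tenths run from -1.7 kcal/mol to -0.1 kcal/mol: this step lies inside that span. What to allow for on a next step of this class computed alike: 0.9 kcal/mol around the barrier at B3LYP/def2-SVP with the class's median added, as in eight of ten or more of these steps. For this step the sum is 38.1 kcal/mol and the barrier at B3LYP-D3(BJ)/def2-SVP 37.5 kcal/mol: 0.6 kcal/mol apart, within the allowance.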